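`c1ccc([N+:7](=[CH2:1])[O-:9])cc1.N#CC[CH:4]=[CH2:2]`

The reacting atoms are C1, N7 and O9 of `c1ccc([N+:7](=[CH2:1])[O-:9])cc1` and C4 and C2 of `N#CC[CH:4]=[CH2:2]`, and at the transition state they form a ring of five atoms, in the endo arrangement. In the first partner C1 is a methylene carbon drawn with a double bond to N7; N7 bears the phenyl group and a formal positive charge, and O9 bears the formal negative charge. In the second partner C2 is the terminal methylene carbon of the alkene, and C4 carries the methylene group that leads to the cyano group. The product `N#CC[C@@H:4]1[CH2:1][N:7](c2ccccc2)[O:9][CH2:2]1` holds a saturated five-membered ring. Two bonds form: C1-C4 is a new bond between carbon atoms, and O9-C2 is a new bond between oxygen and carbon. C1-N7 drops to a single bond, and C4-C2 drops to a single bond. The formal charges on N7 and O9 are gone in the product, and C4 is a stereocentre there.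

Three questions are open. How many stages does the path have? Where on it does the transition state lie, and how high? Where does each of the two new bonds reach the midpoint of its change?

Two conventions are needed for what comes next: the bond orders are of Wiberg's kind, in the IAO basis, and energies are given in electronic energy at B3LYP-D3(BJ)/def2-SVP in the gas phase, unless something else is named, and a barrier is counted from the complex of the two partners. As to the form of the path, the path has a single stage.

The walk starts at the reactant end, and what there is to look at is the two gaps that have to close, from C1 to C4 and from O9 to C2. In the calculation, at 2% of the stretch of the path in which the bonds change the electronic energy at B3LYP-D3(BJ)/def2-SVP in the gas phase is 2.7 kcal/mol above the complex of the two partners, with C1-C4 at 2.76 Å (bond order 0.06), O9-C2 at 2.57 Å (0.07).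

The next thing to locate is the top of the profile. According to the computed path, the transition state lies at 48% of the stretch of the path in which the bonds change, and judged by how far the bond changes have come, the transition state is early. The saddle point stands at a barrier of 10.4 kcal/mol in electronic energy above the complex of the two partners at B3LYP-D3(BJ)/def2-SVP in the gas phase. A single-point energy on the same geometry yields a barrier of 14.4 kcal/mol in electronic energy above the complex of the two partners at ωB97M-V/def2-TZVP//B3LYP-D3(BJ)/def2-SVP in the gas phase.

Beyond the top, the matter of interest is the progress of each new bond. For the bond between the carbon atoms, C1-C4 reaches half of its change at 55% of the stretch of the path in which the bonds change. For the bond from oxygen, O9-C2 reaches half of its change at 60% of that stretch.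

What remains is the product end, where the two distances and bond orders can be set against those of ordinary single bonds in a closed ring. There, at 97% of the stretch of the path in which the bonds change the electronic energy at B3LYP-D3(BJ)/def2-SVP in the gas phase is 20.1 kcal/mol below the complex of the two partners, with C1-C4 at 1.61 Å (bond order 0.94), O9-C2 at 1.63 Å (0.85).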